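The bonds that have to be made and broken are named by the atom labels of `CN1[CH2:8][C:4](c2ccc([N+](=O)[O-])cc2)=[C:9](C)[CH2:3]1>>Cn1[cH:8][c:4](-c2ccc([N+](=O)[O-])cc2)[c:9](C)[cH:3]1.[H][H]`. The step drawn here, read from left to right, is a loss of dihydrogen from a five-membered ring (a 1,4-elimination across the ring). The bond to be made is H8-H3, and the two bonds to be broken are C8-H8 and C3-H3. The reactant, `C[C:9]1=[C:4](c2ccc([N+](=O)[O-])cc2)[CH2:8]N(C)[CH2:3]1`, is a dihydropyrrole: its five-membered ring consists of the nitrogen atom and the four carbon atoms C8, C4, C9 and C3, and the double bond of the ring, as drawn, joins C4 and C9. The ring nitrogen carries a methyl group and is bonded to both C8 and C3. Both of these carbon atoms are methylene carbons. C8 bears H8 and one further hydrogen, and C3 bears H3 and one further hydrogen. C4 carries a phenyl ring with a nitro group in the para position, and C9 carries a methyl group. The two departing hydrogens therefore stand on the two ring carbons bonded to nitrogen, and each of these carbons gives up one of its two hydrogens. H8 and H3 leave the ring as one molecule of dihydrogen, `[H][H]`. In the ring, C8-C4 rises to a double bond, C9-C3 rises to a double bond, and C4-C9 drops to a single bond. The remaining product, `C[c:9]1[cH:3]n(C)[cH:8][c:4]1-c1ccc([N+](=O)[O-])cc1`, is a pyrrole, in which C8 and C3 each bear one hydrogen. The methyl group on nitrogen, the nitrophenyl group on C4 and the methyl group on C9 stay in place. Both barriers are electronic energies in the gas phase, counted from the reactant at its lowest located minimum, on geometries from B3LYP-D3(BJ)/def2-SVP. The barrier of this step: 46.9 kcal/mol at B3LYP/def2-SVP; 45.3 kcal/mol at B3LYP-D3(BJ)/def2-SVP; the move, -1.6 kcal/mol. For that change the class's median is -1.5 kcal/mol over 149 steps computed alike; eight of ten lie between -2.1 kcal/mol and -0.9 kcal/mol; this step lies inside that span. What to allow for on a next step of this class computed alike: 0.6 kcal/mol around the barrier at B3LYP/def2-SVP with the class's median added, as in eight of ten or more of these steps. On this step itself 46.9 kcal/mol with the median added gives 45.4 kcal/mol, 0.1 kcal/mol from the 45.3 kcal/mol at B3LYP-D3(BJ)/def2-SVP: within that allowance.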